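The starting structure `[H]/[O+]=[N:1]/[NH:3]/[CH:6]=[CH:8]\[O-:2]` is an open chain. N1 carries a double bond to a protonated, formally positive oxygen and a single bond to N3, which bears one hydrogen. N3 is joined to C6, C6 is drawn with a double bond to C8, and C8 holds the formally negative oxygen O2. The two formal charges thus sit at opposite ends of a chain made up of the protonated oxygen and five further atoms, N1, N3, C6, C8 and O2. In the product `O[N:1]1[O:2][CH:8]=[CH:6][NH:3]1` these five atoms make up a ring, the hydroxyl group stays on N1, and no formal charge is left. Only one bond must be made as drawn: N1-O2 forms. The drawn double bond from N1 to the exocyclic oxygen becomes a single bond in the same step. At the saddle point the reacting atoms form a ring of five atoms.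

The structures leave two things open. How high is the barrier to this ring closure? And by how much does that number move when the stationary points are kept and only the level of theory is changed? A convention for the energies is needed at this point: unless something else is named, an energy here is an electronic energy at B3LYP-D3(BJ)/def2-SVP in the gas phase, and a barrier is counted from the minimum at the reactant end of the path. The saddle point and the minima on both sides were optimised at B3LYP-D3(BJ)/def2-SVP, and every other level enters as a single point on those structures. For the ring closure the calculation gives a barrier in electronic energy above the minimum at the reactant end of the path at B3LYP-D3(BJ)/def2-SVP in the gas phase that comes to 26.2 kcal/mol. The ring product is reached with a reaction energy of 24.3 kcal/mol in electronic energy between the minima at the two ends of the path at B3LYP-D3(BJ)/def2-SVP in the gas phase.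

The nearest relative by name is the same level with its dispersion term left out, for which the calculation gives a barrier in electronic energy above the minimum at the reactant end of the path at B3LYP/def2-SVP//B3LYP-D3(BJ)/def2-SVP in the gas phase that comes to 26.5 kcal/mol. As for the size of this effect, at B3LYP-D3(BJ)/def2-SVP, in electronic energy, the D3(BJ) dispersion term moves the barrier, counted from the minimum at the reactant end of the path, by 0.3 kcal/mol, which counts as about the same. The reaction energy goes along, and the calculation gives a reaction energy of 24.5 kcal/mol in electronic energy between the minima at the two ends of the path at B3LYP/def2-SVP//B3LYP-D3(BJ)/def2-SVP in the gas phase.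

Next comes M06-2X/def2-TZVP, where the calculation gives a barrier in electronic energy above the minimum at the reactant end of the path at M06-2X/def2-TZVP//B3LYP-D3(BJ)/def2-SVP in the gas phase that comes to 21.3 kcal/mol. Set against the level of the geometry, in electronic energy in the gas phase, the change from B3LYP-D3(BJ)/def2-SVP to M06-2X/def2-TZVP//B3LYP-D3(BJ)/def2-SVP lowers the barrier, counted from the minimum at the reactant end of the path, by 4.8 kcal/mol. For the ring product the calculation gives a reaction energy of 14.0 kcal/mol in electronic energy between the minima at the two ends of the path at M06-2X/def2-TZVP//B3LYP-D3(BJ)/def2-SVP in the gas phase.

The remaining level is ωB97M-V/def2-TZVP, and here the calculation gives a barrier in electronic energy above the minimum at the reactant end of the path at ωB97M-V/def2-TZVP//B3LYP-D3(BJ)/def2-SVP in the gas phase that comes to 19.0 kcal/mol. For the ring product it gives a reaction energy of 12.7 kcal/mol in electronic energy between the minima at the two ends of the path at ωB97M-V/def2-TZVP//B3LYP-D3(BJ)/def2-SVP in the gas phase. Set against the level of the geometry, in electronic energy in the gas phase, the change from B3LYP-D3(BJ)/def2-SVP to ωB97M-V/def2-TZVP//B3LYP-D3(BJ)/def2-SVP lowers the barrier, counted from the minimum at the reactant end of the path, by 7.2 kcal/mol.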